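Start from the drawing: `[CH:6]#[N+:9][NH-:8].COC[C:5](C)=[S:1]>>COC[C@:5]1(C)[NH:8][N:9]=[CH:6][S:1]1`. In one molecule stands a chain of three atoms, C6, N9 and N8, with N9 in the middle bearing the formal positive charge and N8 the formal negative one. C6 carries one hydrogen, N8 carries one hydrogen, and neither carries any other group. In the other molecule, C5 holds a methyl group and a methoxymethyl group, and its double bond runs to S1, which carries nothing else.

As drawn, from left to right, this step is a 1,3-dipolar cycloaddition of a nitrile imine to a thiocarbonyl group.

Partner A is `[CH:6]#[N+:9][NH-:8]`, which bears C6, N8 and N9, and partner B is `COC[C:5](C)=[S:1]`, which bears S1 and C5.

Which bonds have to change? Two bonds form, C6-S1 and N8-C5, and these join the ends of the chain to the two atoms of the thiocarbonyl group. A five-membered ring closes, running S1, C5, N8, N9, C6. S1-C5 drops to a single bond, and the triple bond between C6 and N9 is drawn as a double bond in the product. C5 ends up bearing S1, N8, the methyl group and the methoxymethyl group. What stays open is how far each bond has come at the saddle point, which way charge moves, and how high the climb is.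

How long are the new bonds at the saddle point? The optimised structure has C6-S1 at 2.70 Å and N8-C5 at 2.46 Å at the transition state. Against these stand a C6-S1 distance of 1.79 Å at the product end of the path and an N8-C5 distance of 1.48 Å.

How far has each bond come in its electronic make-up? By bond order is meant the Wiberg bond order in the IAO basis, by charge the IAO charge, at B3LYP-D3(BJ)/def2-SVP. The two forming bonds show a C6-S1 bond order of 0.18 at the transition state and an N8-C5 bond order of 0.18. Is one of them further on? C6-S1 stands at 15% of its change in bond order, and N8-C5 stands at 17% of its change in bond order. At the transition state, N8-C5 and C6-S1 are about equally far along.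

And the bonds already present in the two molecules? The same structure has a C6-N9 bond order of 2.22 at the transition state, an S1-C5 bond order of 1.67 and an N9-N8 bond order of 1.51.

Where does this point lie between the two ends of the path? The saddle point is early, and along the path the bonds change in one stage.

Which partner gives electrons? Partner A has given up 0.11 e of charge at the transition state, and partner B has taken up 0.11 e of charge at the transition state.

How high is the climb to this saddle point? The level is ωB97M-V/def2-TZVP//B3LYP-D3(BJ)/def2-SVP in the gas phase and the energies are given in free energy (low modes after Grimme, 1 M), unless something else is named; a barrier is counted from the separated molecules. The calculation puts the step at a 9.3 kcal/mol barrier in free energy (low modes after Grimme, 1 M) above the separated molecules at ωB97M-V/def2-TZVP//B3LYP-D3(BJ)/def2-SVP in the gas phase.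

And where does the step end? It finishes with a -52.4 kcal/mol reaction energy in free energy (low modes after Grimme, 1 M) between the separate, relaxed molecules of the two sides at ωB97M-V/def2-TZVP//B3LYP-D3(BJ)/def2-SVP in the gas phase.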